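How high is the barrier for this step, and which number should I quote when several are on offer?

Start with the drawing: `COc1cccc([CH2:8][CH2:1][O:4][C:6](SC)=[S:9])c1>>COc1cccc([CH:8]=[CH2:1])c1.CS[C:6](=[O:4])[SH:9]`. C8 carries the aryl ring, with its methoxy group meta to C8, and it also bears H8. C1 is a methylene joined to C8 and to O4. O4 sits on C6, which also holds the methylthio group and the thiocarbonyl sulfur S9. Across the arrow, H8-S9 forms, while H8-C8 and C1-O4 break. C8-C1 rises to a double bond, O4-C6 rises to a double bond, and C6-S9 drops to a single bond. The reacting atoms form a ring of six atoms at the transition state.

The step drawn here, read from left to right, is a Chugaev elimination.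

The forecaster reasoned, mistakenly, that the ring on C8 would stabilise partial positive character there; in a Chugaev elimination that character develops at C1, while C8 gives up a proton. It thought the methoxy group would contribute little. The forecaster argued that a stronger carbon-oxygen double bond would help pay for the lost carbon-oxygen single bond. Benzylic activation should put the barrier a little below that of a simple alkyl case. The forecaster mistakenly judged the thiol-form product to be the less stable tautomer, though it is more stable than the thione form. It expected the new carbonyl and the ring conjugation to offset this supposed penalty only partly. The two products should therefore lie above the reactant in electronic energy.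

Now the numbers, and they need a frame. One frame holds from here on: energies are given in electronic energy at ωB97M-V/def2-TZVP//B3LYP-D3(BJ)/def2-SVP in the gas phase and a barrier is counted from the reactant at its lowest located minimum, unless something else is named.

For this saddle point, the calculation gives a 43.6 kcal/mol barrier at ωB97M-V/def2-TZVP//B3LYP-D3(BJ)/def2-SVP in the gas phase, in electronic energy, above the reactant at its lowest located minimum.

The blind forecast of 38.0 kcal/mol for the barrier in electronic energy above the reactant at its lowest located minimum at ωB97M-V/def2-TZVP//B3LYP-D3(BJ)/def2-SVP in the gas phase turned out 5.6 kcal/mol too low.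

This is where several numbers for one saddle point appear.

Keeping the structures of the saddle point and of the minima on both sides as B3LYP-D3(BJ)/def2-SVP gave them, the barrier in electronic energy above the reactant at its lowest located minimum in the gas phase is 37.8 kcal/mol at B3LYP-D3(BJ)/def2-SVP, 40.2 kcal/mol at B3LYP/6-31G(d), 44.3 kcal/mol at M06-2X/6-311+G(d,p), 43.9 kcal/mol at ωB97X-D/def2-SVP and 43.6 kcal/mol at ωB97M-V/def2-TZVP.

Each of these can also be set against the level that made the geometries.

Going from B3LYP-D3(BJ)/def2-SVP to B3LYP/6-31G(d)//B3LYP-D3(BJ)/def2-SVP, in electronic energy in the gas phase, raises the barrier, counted from the reactant at its lowest located minimum, by 2.4 kcal/mol.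

Likewise, going from B3LYP-D3(BJ)/def2-SVP to M06-2X/6-311+G(d,p)//B3LYP-D3(BJ)/def2-SVP, in electronic energy in the gas phase, raises the barrier, counted from the reactant at its lowest located minimum, by 6.5 kcal/mol.

And going from B3LYP-D3(BJ)/def2-SVP to ωB97X-D/def2-SVP//B3LYP-D3(BJ)/def2-SVP, in electronic energy in the gas phase, raises the barrier, counted from the reactant at its lowest located minimum, by 6.1 kcal/mol.

That leaves the question of where the step leads.

The step shows a 5.3 kcal/mol reaction energy at ωB97M-V/def2-TZVP//B3LYP-D3(BJ)/def2-SVP in the gas phase, in electronic energy, between the minima at the two ends of the path.

It also shows a 3.7 kcal/mol reaction energy at B3LYP-D3(BJ)/def2-SVP in the gas phase, in electronic energy, between the minima at the two ends of the path.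

The separated molecules show an 11.1 kcal/mol reaction energy at ωB97M-V/def2-TZVP//B3LYP-D3(BJ)/def2-SVP in the gas phase, in electronic energy, between the separate, relaxed molecules of the two sides.

The blind forecast of 6.0 kcal/mol for the reaction energy in electronic energy between the separate, relaxed molecules of the two sides at ωB97M-V/def2-TZVP//B3LYP-D3(BJ)/def2-SVP in the gas phase turned out 5.1 kcal/mol too low.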